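Which bonds have to be made and which broken in `C[C:1]([CH3:7])=[C:3](C)[N-:4][N+:2]#[C:9]c1c(F)c(F)c(F)c(F)c1F>>C[C:1](=[CH2:7])/[C:3](C)=[N:4]\[N:2]=[CH:9]\c1c(F)c(F)c(F)c(F)c1F`?

The bond H7-C9 forms and the bond H7-C7 breaks. The step drawn here, read from left to right, is a [1,6] shift of hydrogen from a methyl group, cis to the dipole on the far carbon of the vinyl group, to the nitrile carbon of an N-vinyl nitrile imine, giving an azine. This shift is one of two rival steps of this nitrile imine, and this calculation does not show it to beat the other, ring closure to a 4H-pyrazole.

Take the reactant, the nitrile imine. It is overall neutral and carries two formal charges, the minus on N4 and the plus on N2. Its chain runs from C1 through C3, N4 and N2 to C9. C1 and C3 are joined by a double bond, C3 and N4 by a single bond, and N2 and C9 by a triple bond. C1 carries two methyl groups. C7 is the carbon of one of them, and H7 is one of its three hydrogens. C3 carries a third methyl group beside N4. C9 has no hydrogen in the reactant, and its one substituent is a pentafluorophenyl ring, a six-membered carbon ring with fluorine on each of the five carbons that C9 does not hold.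

Now the product, the azine, which carries no formal charges. H7 passes from C7 to C9, and C9 holds the former H7 and the pentafluorophenyl ring. C7 keeps two hydrogens and becomes a methylene end, as C7-C1 rises to a double bond. C1-C3 drops to a single bond, and C3-N4 rises to a double bond. N2-C9 is drawn triple in the reactant and double in the product. Each nitrogen of the azine has one double bond and one single bond.

The energies are electronic, in the gas phase; one set of geometries, optimised at B3LYP-D3(BJ)/def2-SVP, serves both levels; each reaction energy is taken between the reactant and the product, each at its lowest located minimum. From B3LYP-D3(BJ)/def2-SVP to B3LYP-D3(BJ)/def2-TZVP this step's reaction energy goes from -19.5 kcal/mol to -21.0 kcal/mol: the reaction energy shifts by -1.5 kcal/mol. Among the 99 steps counted for this class, the median shift is -1.4 kcal/mol, with eight of ten between -1.9 kcal/mol and -0.7 kcal/mol; among those counted, this step lies inside that span. On a further step of the class, the estimate of the reaction energy at B3LYP-D3(BJ)/def2-TZVP is the value at B3LYP-D3(BJ)/def2-SVP less 1.4 kcal/mol, with a margin of 0.7 kcal/mol, that span's farthest reach from its median; such a margin covers the move from one level to the other and says nothing of the error left at the second. This step by the rule: -19.5 kcal/mol less 1.4 kcal/mol comes to -20.9 kcal/mol, where B3LYP-D3(BJ)/def2-TZVP gives -21.0 kcal/mol; the two values lie 0.1 kcal/mol apart, inside the margin; taken over unchanged, the value at B3LYP-D3(BJ)/def2-SVP would lie 1.5 kcal/mol from the one at B3LYP-D3(BJ)/def2-TZVP.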